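What barrier does each of three levels of theory give for the saddle point of the step `COC/[C:2](C)=[S+:6]/[O-:3].C[C:9]#[C:7]Br>>COC[C@:2]1(C)[S:6][O:3][C:7](Br)=[C:9]1C`?

The ring in which the bonds change has five atoms at the saddle point: C2, S6, O3, C7 and C9. On the left, C2 carries a methyl group and a methoxymethyl group and is doubly bonded to S6, which bears O3; the alkyne has a methyl group on C9 and a bromine on C7. Reading the two sides against each other, two bonds form, C2-C9 and O3-C7. C2-S6 drops to a single bond. C9-C7 is a triple bond on the left and a double bond on the right. The step drawn here, read from left to right, is a 1,3-dipolar cycloaddition of a sulfine (a thiocarbonyl oxide) to an alkyne.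

The saddle point and the minima on both sides were optimised at B3LYP-D3(BJ)/def2-SVP. M06-2X/6-31G(d) and ωB97X-D/def2-TZVP enter as single points on those structures. What does the change to M06-2X/6-31G(d) do to the barrier, and by how much? What does the change to ωB97X-D/def2-TZVP do to it? And what figure does each level give for the reaction energy?

Throughout, the level is B3LYP-D3(BJ)/def2-SVP in the gas phase and the energies are given in electronic energy, unless something else is named; a barrier is counted from the separated molecules. The shifts come ahead of the barriers. In the calculation, going from B3LYP-D3(BJ)/def2-SVP to M06-2X/6-31G(d)//B3LYP-D3(BJ)/def2-SVP, in electronic energy in the gas phase, raises the barrier, counted from the separated molecules, by 3.2 kcal/mol. For the other single point, going from B3LYP-D3(BJ)/def2-SVP to ωB97X-D/def2-TZVP//B3LYP-D3(BJ)/def2-SVP, in electronic energy in the gas phase, raises the barrier, counted from the separated molecules, by 13.3 kcal/mol.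

Now the barriers themselves, with the geometry's own level at the head. Keeping the structures of the saddle point and of the minima on both sides as B3LYP-D3(BJ)/def2-SVP gave them, the barrier in electronic energy above the separated molecules in the gas phase is 16.5 kcal/mol at B3LYP-D3(BJ)/def2-SVP, 19.7 kcal/mol at M06-2X/6-31G(d) and 29.8 kcal/mol at ωB97X-D/def2-TZVP.

The same three levels also give a figure for the whole step, from the separated reactants to the product. The calculation assigns the step a -62.6 kcal/mol reaction energy in electronic energy between the separate, relaxed molecules of the two sides at B3LYP-D3(BJ)/def2-SVP in the gas phase. Next comes a -67.5 kcal/mol reaction energy in electronic energy between the separate, relaxed molecules of the two sides at M06-2X/6-31G(d)//B3LYP-D3(BJ)/def2-SVP in the gas phase. The third figure is a -48.2 kcal/mol reaction energy in electronic energy between the separate, relaxed molecules of the two sides at ωB97X-D/def2-TZVP//B3LYP-D3(BJ)/def2-SVP in the gas phase.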